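`CO[CH:5]=[C:9]=O.CC[C:3](C)=[C:7]=O`

The bonds to deal with are C5-C7, C9-C3, C5-C9 and C3-C7, and all four sit in this drawing: `CO[CH:5]=[C:9]=O.CC[C:3](C)=[C:7]=O>>CC[C@@:3]1(C)[C:9](=O)[C@H:5](OC)[C:7]1=O`. As drawn, from left to right, this step is a [2+2] cycloaddition of two ketenes to a cyclobutane-1,3-dione.

The left-hand molecule is methoxyketene. C5 carries one hydrogen, the methoxy group through its oxygen, and a double bond to C9. C9 carries that double bond and a second double bond to its own oxygen. The right-hand molecule is ethylmethylketene. C3 carries an ethyl group and a methyl group, has no hydrogen, and is double-bonded to C7. C7 has a second double bond, to its own oxygen. Each molecule therefore brings a two-carbon unit: one carbon with substituents and one carbonyl carbon.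

C5-C7 forms and C9-C3 forms. Each of these two new bonds links the substituted carbon of one ketene to the carbonyl carbon of the other: C5 of the methoxy compound to C7, and C3 of the ethyl and methyl compound to C9. C5-C9 drops to a single bond, and C3-C7 drops to a single bond. The two carbon-oxygen double bonds are drawn unchanged on both sides. No hydrogen changes place and no atom leaves.

What is new in the product is a four-membered carbon ring, running C3, C9, C5, C7 and back to C3. C7 and C9 are now ring ketones, with one ring carbon between them on either side. C5 bears a hydrogen, the methoxy group and two ring bonds. C3 bears the ethyl group, the methyl group and two ring bonds. The drawing specifies the configuration at C3 and at C5.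

In this class two molecules meet at the saddle point; level, geometries and harmonic frequencies: B3LYP-D3(BJ)/def2-SVP; ideal gases, 298.15 K, 1 atm each; barriers count from the separated molecules. Added here are the changes in zero-point energy and thermal enthalpy and the entropy term, which is minus the temperature times the change in entropy. A correction of +13.9 kcal/mol leads from 12.7 kcal/mol in electronic energy to 26.6 kcal/mol in free energy. Two molecules become one unit at the saddle point, so free motion turns into vibration: the entropy term alone comes to +13.5 kcal/mol. In the 99 reactions counted for this class the median correction is +13.8 kcal/mol, four in five from +12.9 kcal/mol to +14.7 kcal/mol; here it lies inside that range. Adding 13.8 kcal/mol to the electronic barrier of each of these reactions gave the one in free energy to within 0.9 kcal/mol in at least four cases in five: the margin to keep. 12.7 kcal/mol plus 13.8 kcal/mol makes 26.5 kcal/mol; computed: 26.6 kcal/mol; the gap, 0.1 kcal/mol, lies inside the margin.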